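How high is the barrier of the step `C/[CH:9]=[C:3](F)/[CH:2]=[CH:8]\[CH3:5]>>C[CH2:9]/[C:3](F)=[CH:2]\[CH:8]=[CH2:5]`, and what does its transition state look like?

The forecaster could see the structures, the bonds that change, the level and the medium, and it could see no number of the calculation. In the reactant, C9 bears a methyl group and is double-bonded to C3, which bears the fluorine. C3 is joined to C2, C2 is double-bonded to C8, and C8 carries the methyl carbon C5, which holds H5. The step drawn here, read from left to right, is a [1,5]-sigmatropic hydrogen shift. H5-C5 breaks and H5-C9 forms. C5-C8 and C2-C3 rise to double bonds, and C8-C2 and C3-C9 drop to single bonds.

The forecaster reasoned that the chain would have to fold into a ring around the migrating hydrogen, and it argued that this fold would be the main cost of the barrier. It thought the substituents would do little to change that cost. The forecaster reasoned that swapping an internal alkene for a terminal one would make the step slightly uphill. That should push the saddle point a little toward the product, but the forecaster judged that it would stay central. It pictured the hydrogen roughly midway between C5 and C9. The forecaster expected H5-C9 to be slightly longer than H5-C5 at the saddle point, given the substitution at C9 and, mistakenly, the uphill step, which by Hammond's postulate would instead favour a shorter H5-C9.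

Start with the distances around the migrating hydrogen. The path opens with H5-C5 at 1.10 Å at the reactant end of the path. The optimised saddle point has H5-C5 at 1.45 Å at the transition state. The forecast of 1.40 Å for H5-C5 turned out 0.05 Å too short, which counts as a hit. The bond that forms ends the path with H5-C9 at 1.10 Å at the product end of the path. The saddle point has H5-C9 at 1.45 Å at the transition state. The forecast of 1.46 Å for H5-C9 turned out 0.01 Å too long, which counts as a hit. H5-C9 at the transition state, 1.45 Å, and H5-C5, 1.45 Å, are about the same.

Next come the bond orders and charges. Charges are IAO charges and bond orders are Wiberg bond orders in the IAO basis, at B3LYP-D3(BJ)/def2-SVP. Around the hydrogen, the saddle point has H5-C9 with a bond order of 0.46 at the transition state and H5-C5 with a bond order of 0.45. Along the chain from C5 stand C5-C8 with a bond order of 1.39 and C8-C2 with a bond order of 1.46. Then come C2-C3 with a bond order of 1.41 and C3-C9 with a bond order of 1.32. How far have the two bonds to hydrogen come? H5-C9 stands at 49% of its change in bond order, and H5-C5 stands at 53% of its change in bond order. The two forming and breaking bonds have made 51% of their change in bond order on average. The blind forecast that the transition state would be central holds: the saddle point is central. H5-C5 and H5-C9 are about equally far along at the transition state. Along the path H5-C5 and H5-C9 change together, and the path runs in one stage.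

The charges of the three atoms in the transfer complete the structure. The calculation assigns H5 with a charge of 0.14 e at the reactant end of the path, C5 with a charge of -0.39 e and C9 with a charge of -0.18 e. The saddle point carries H5 with a charge of 0.14 e at the transition state, C5 with a charge of -0.37 e and C9 with a charge of -0.23 e.

Now the energies. The level is ωB97M-V/def2-TZVP//B3LYP-D3(BJ)/def2-SVP in the gas phase, the energies are given in free energy (low modes after Grimme, 1 M) and a barrier is counted from the reactant at its lowest located minimum, unless something else is named. Between the two ends of the step lies a 0.8 kcal/mol reaction energy between the reactant and the product, each at its lowest located minimum, in free energy (low modes after Grimme, 1 M) at ωB97M-V/def2-TZVP//B3LYP-D3(BJ)/def2-SVP in the gas phase. For a polar continuum, the barrier, counted from the reactant at its lowest located minimum, moves by 0.1 kcal/mol on the way from the gas phase into the SMD (solvation model based on density) continuum model of acetonitrile, at B3LYP-D3(BJ)/def2-SVP, in electronic energy: the two values count as about the same. For a continuum of the other solvent, the barrier, counted from the reactant at its lowest located minimum, moves by 0.0 kcal/mol on the way from the gas phase into the SMD (solvation model based on density) continuum model of toluene, at B3LYP-D3(BJ)/def2-SVP, in electronic energy: the two values count as about the same. That leaves the height of the climb. With the saddle point and the minima on both sides kept as optimised at B3LYP-D3(BJ)/def2-SVP, the barrier in free energy (low modes after Grimme, 1 M) above the reactant at its lowest located minimum in the gas phase comes to 35.8 kcal/mol at B3LYP-D3(BJ)/def2-SVP, 38.7 kcal/mol at M06-2X/6-31G(d), 38.3 kcal/mol at M06-2X/def2-TZVP, 34.2 kcal/mol at PBE0-D3(BJ)/def2-TZVP and 38.0 kcal/mol at ωB97M-V/def2-TZVP. The blind forecast of 37.0 kcal/mol for the barrier in free energy (low modes after Grimme, 1 M) above the reactant at its lowest located minimum at ωB97M-V/def2-TZVP//B3LYP-D3(BJ)/def2-SVP in the gas phase turned out 1.0 kcal/mol too low, which counts as a hit.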